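What could the forecaster see, and what could it not? It had the structures, the bonds that change, the level and the medium, and it had no number of the calculation. The step as drawn is `CC(C)(C)[C:6]#[C:8][CH2:1][S:5][CH:4]=[CH2:2]>>CC(C)(C)[C:6]([CH2:2][CH:4]=[S:5])=[C:8]=[CH2:1]`.

The step drawn here, read from left to right, is a propargyl Claisen-type [3,3]-sigmatropic rearrangement to an allene.

What can be read from the drawing alone? On the left, C2 and C4 make up the vinyl group on sulfur, S5. S5 is joined to the methylene carbon C1, C1 is joined to the alkyne carbon C8, and C8 is triple-bonded to C6, which carries the tert-butyl group. On the right, C2-C6 forms and S5-C1 breaks. C4-S5 rises to a double bond, C2-C4 drops to a single bond, and C6, C8 and C1 make up the allene.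

A blind estimate has to supply a height, two lengths and a place for the transition state along the path. The forecaster reasoned that the tert-butyl group on C6 would stand in the way of the arriving C2. The forecaster thought that the alkyne geometry should add a further penalty. The forecaster argued that the long, soft bonds of sulfur should make the shift easier. The forecaster concluded that this help would offset only part of the penalty. For the lengths, the forecaster expected C2-C6 to lie between a nonbonded separation and a single bond. The forecaster reasoned that S5-C1 should be extended in keeping with the long bonds of sulfur. The forecaster inferred that both partial bonds would stand near midway and that the transition state would be central.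

Now the height, and with it a sceptic's question: how much does the answer depend on the method? Here the level is B3LYP-D3(BJ)/def2-SVP in the gas phase, energies are told in electronic energy and a barrier is measured from the reactant at its lowest located minimum, save where something else is named. One functional yields a 28.8 kcal/mol barrier above the reactant at its lowest located minimum, in electronic energy at ωB97X-D/def2-TZVP//B3LYP-D3(BJ)/def2-SVP in the gas phase. A second yields a 24.3 kcal/mol barrier above the reactant at its lowest located minimum, in electronic energy at PBE0-D3(BJ)/def2-TZVP//B3LYP-D3(BJ)/def2-SVP in the gas phase. Another calculation arrives at a 23.0 kcal/mol barrier above the reactant at its lowest located minimum, in electronic energy at B3LYP-D3(BJ)/def2-TZVP//B3LYP-D3(BJ)/def2-SVP in the gas phase. Does the surrounding medium move the height? At B3LYP-D3(BJ)/def2-SVP, in electronic energy, the SMD (solvation model based on density) continuum model of acetonitrile in place of the gas phase moves the barrier, counted from the reactant at its lowest located minimum, by 0.2 kcal/mol: the two values count as about the same. For the other medium, at B3LYP-D3(BJ)/def2-SVP, in electronic energy, the SMD (solvation model based on density) continuum model of toluene in place of the gas phase moves the barrier, counted from the reactant at its lowest located minimum, by 0.1 kcal/mol: the two values count as about the same. The value to judge by is a 22.0 kcal/mol barrier above the reactant at its lowest located minimum, in electronic energy at B3LYP-D3(BJ)/def2-SVP in the gas phase. The blind forecast of 31.0 kcal/mol for the barrier in electronic energy above the reactant at its lowest located minimum at B3LYP-D3(BJ)/def2-SVP in the gas phase lies 9.0 kcal/mol over the calculated value.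

Where does the product lie relative to the reactant? The two ends of the step are separated by a reaction energy of -6.5 kcal/mol between the reactant and the product, each at its lowest located minimum, in electronic energy at B3LYP-D3(BJ)/def2-SVP in the gas phase.

Is the saddle point a genuine one, and what moves in it? The optimised structure has a single imaginary frequency of 399i cm-1, and in this structure the reacting atoms form a ring of six atoms. C2-C6 makes up 68% of the stretching of the two forming and breaking bonds in the imaginary mode, and S5-C1 makes up 32% of the stretching of the two forming and breaking bonds in the imaginary mode. Does the change come in separate parts? Along the path the bonds change in one stage.

Next, the lengths, bond by bond. The finished new bond has C2-C6 measuring 1.53 Å at the product end of the path, and the saddle point has C2-C6 measuring 2.11 Å at the transition state. The forecast of 2.20 Å for C2-C6 is 0.09 Å longer than the calculated value and counts as a hit. The reactant has S5-C1 measuring 1.85 Å at the reactant end of the path, and the saddle point shows S5-C1 measuring 2.31 Å at the transition state. The forecast of 2.40 Å for S5-C1 is 0.09 Å longer than the calculated value and counts as a hit.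

What has happened to the electrons on sulfur? The charges are IAO charges and the bond orders are of Wiberg's kind, in the IAO basis. The calculation assigns a charge of 0.16 e on S5 at the reactant end of the path and a charge of -0.02 e on S5 at the transition state.

How far has each bond come? The saddle point carries a C2-C6 bond order of 0.39 and an S5-C1 bond order of 0.47. Around the ring stand a C4-S5 bond order of 1.41 and a C1-C8 bond order of 1.47, along with a C2-C4 bond order of 1.50 and a C8-C6 bond order of 2.31. C2-C6 has covered 40% of the way to its product bond order, and S5-C1 has covered 51% of the way to its product bond order. On average the two forming and breaking bonds stand at 46% of their change in bond order. The blind forecast that the transition state would be central holds: the transition state is central.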